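Which bonds change when the left side of `COc1cc[c:8]([O:9]/[C:2](C)=[N:1]/C)cc1>>COc1cc[c:8]([N:1](C)[C:2](C)=[O:9])cc1` becomes the right side, and how high is the barrier to that change?

The step drawn here, read from left to right, is a Chapman rearrangement.

The bond to be made is C8-N1, and the bond to be broken is C8-O9. Two other bonds change their order: O9-C2 rises to a double bond, and C2-N1 drops to a single bond.

Take the left-hand molecule atom by atom. C8 is a carbon of a six-membered benzene ring, and it bears O9. The ring has one other substituent, a methoxy group para to C8, and its remaining four carbons each bear a hydrogen. O9 has two single bonds, one to C8 and one to C2. C2 bears a methyl group as well, and its third neighbour is N1, joined to it by a double bond. N1 bears a methyl group of its own, which gives it two neighbours in all. This molecule is a neutral aryl imidate, with a formal charge on none of its atoms. Along the chain, C8 and N1 stand three bonds apart, with O9 and C2 between them.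

The right-hand molecule is an isomer of the left-hand one, a single neutral molecule built from the same atoms, and it is a tertiary amide. N1 now bears three groups: the aryl ring through C8, its methyl group and C2. O9 is a carbonyl oxygen with C2 as its one neighbour, and C2 bears O9, N1 and its methyl group. The methoxy group and both methyl groups keep their bonds as drawn.

Both barriers count from the reactant at its lowest located minimum, at B3LYP-D3(BJ)/def2-SVP, with geometries and harmonic frequencies of that level, as an ideal gas at 298.15 K and 1 atm; in this class one molecule passes through the saddle point.

Added here are the changes in zero-point energy and thermal enthalpy and the entropy term, which is minus the temperature times the change in entropy.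

43.3 kcal/mol in electronic energy, 41.8 kcal/mol in free energy: a correction of -1.5 kcal/mol.

127 reactions of the class are counted: their median correction is -1.0 kcal/mol, and four of five run from -1.7 kcal/mol to -0.5 kcal/mol; here it lies inside that range.

A margin of 0.7 kcal/mol around the electronic barrier less 1.0 kcal/mol took in at least four in five of these reactions: keep it for a further reaction.

43.3 kcal/mol less 1.0 kcal/mol leaves 42.3 kcal/mol; computed: 41.8 kcal/mol; the gap, 0.5 kcal/mol, lies inside the margin.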